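I start where the forecaster started, with `N[C:1]1=[N:7]C[C:3](=O)[C:2]1=O` going to `N[C:1](=[C:2]=O)[N:7]1C[C:3]1=O`. The forecaster pictured a ring contraction. The reactant is a five-membered ring with an amino group on C1. C2 and C3 each carry a carbonyl oxygen. In the product, C3 belongs to a three-membered ring with N7 and the methylene carbon.

I read off the changes and commit to them. C3-N7 forms. C2-C3 breaks. The reacting atoms C1, C2, C3 and N7 make a ring of four atoms at the transition state.

Now the reasoning from the structures alone. The forecaster reasoned that N7 would act as an internal nucleophile toward C3. It reasoned that the electrons of the breaking bond would be pushed back onto C2. The forecaster judged the conjugated nitrogen to be a weak nucleophile. It thought that cleaving a carbon-carbon single bond between two carbonyl carbons with such a partner should be costly, and that thought led to its value for the barrier. The forecaster argued that the small ring and the cumulated double bonds would make the product costly to build. The saddle point should then look like the product, in the forecaster's view. The breaking bond was expected to be stretched beyond a normal single bond. The new bond to nitrogen was expected to be largely in place.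

I move on to the geometry. I take the new bond. The optimised saddle point has C3-N7 at 1.59 Å at the transition state, on the way to C3-N7 at 1.34 Å at the product end of the path. On that distance, the blind forecast of 1.75 Å for C3-N7 at the transition state is 0.16 Å longer than the calculated value.

Next, the bond that opens. It starts as C2-C3 at 1.55 Å at the reactant end of the path and stands as C2-C3 at 2.06 Å at the transition state. The forecast of 2.15 Å for C2-C3 is 0.09 Å longer than the calculated value and counts as a hit.

How does the motion over the top look? The structure carries a single imaginary frequency of 505i cm-1. Within that mode, C2-C3 makes up 70% of the stretching of the two forming and breaking bonds in the imaginary mode, and C3-N7 makes up 30% of the stretching of the two forming and breaking bonds in the imaginary mode.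

How far have the bonds come? I need a convention for that: the bond orders are of Wiberg's kind, in the IAO basis and the charges are IAO charges, at B3LYP-D3(BJ)/def2-SVP. I find C3-N7 with a bond order of 0.69 at the transition state and C2-C3 with a bond order of 0.33. As a mean, the two forming and breaking bonds have made 61% of their change in bond order on average. Also, the path has a single stage. Regarding the place of the saddle point on the path, the blind forecast that the transition state would be late holds: the saddle point is late.

Only the energies remain. I fix the convention: barriers are counted from the minimum at the reactant end of the path; unless something else is named they are given in electronic energy, in the gas phase, at ωB97M-V/def2-TZVP//B3LYP-D3(BJ)/def2-SVP. Between the ends, the calculation finds a reaction energy of 55.4 kcal/mol in electronic energy between the minima at the two ends of the path at ωB97M-V/def2-TZVP//B3LYP-D3(BJ)/def2-SVP in the gas phase. The climb comes out as an 87.4 kcal/mol barrier in electronic energy above the minimum at the reactant end of the path at ωB97M-V/def2-TZVP//B3LYP-D3(BJ)/def2-SVP in the gas phase. For this height, the blind forecast of 53.0 kcal/mol for the barrier in electronic energy above the minimum at the reactant end of the path at ωB97M-V/def2-TZVP//B3LYP-D3(BJ)/def2-SVP in the gas phase lies 34.4 kcal/mol under the calculated value.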